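`COC(=O)c1ccc[c:3]([N:5]=[N+:8]=[N-:2])[n:1]1`

Start with the bonds you have to make and break, and look for N1-N2 on each side of `COC(=O)c1ccc[c:3]([N:5]=[N+:8]=[N-:2])[n:1]1>>COC(=O)c1ccc[c:3]2[n:5][n:8][n:2][n:1]12`. The step drawn here, read from left to right, is an azide-tetrazole ring closure. On the left you have the methyl ester of a pyridine carboxylic acid with an azide chain on the ring: C3 carries N5, N5 is joined to N8, and N8 to the end atom N2. Where are the charges? As drawn, N8 bears a formal plus and N2 a formal minus. N1 is the ring nitrogen, bonded to C3 and to the ring carbon that bears the ester group. On the right you have a neutral fused bicycle with no formal charges. Which bond is new? N1-N2 forms, joining the ring nitrogen to the end of the chain. Which bond is gone? None, as drawn. C3-N5, a single bond on the left, gains double-bond character on the right. The new ring has five members, four of them nitrogen, and it shares one edge with the six-membered ring. What surrounds N1 on the right? It has three neighbours: C3, N2 and the carbon with the ester group. Reaction energies are differences between the reactant and the product, each at its lowest located minimum; one set of geometries, optimised at B3LYP-D3(BJ)/def2-SVP, serves both levels; all energies are electronic energies in the gas phase. For this step the calculation gives a reaction energy of 2.2 kcal/mol at M06-2X/def2-TZVP and of -0.2 kcal/mol at ωB97M-V/def2-TZVP; the shift is -2.4 kcal/mol; so the reaction energy changes sign with the level. For this class (401 counted steps), the median shift is -2.4 kcal/mol, with eight of ten between -2.9 kcal/mol and -2.2 kcal/mol; this step is among those counted and lies inside that span. Given a further step of the class, take 2.4 kcal/mol off the value at M06-2X/def2-TZVP, and the result estimates that step's reaction energy at ωB97M-V/def2-TZVP, give or take 0.5 kcal/mol (how far that span reaches from its median); such a margin covers the move from one level to the other and says nothing of the error left at the second. On this step 2.2 kcal/mol less 2.4 kcal/mol gives -0.2 kcal/mol, which is the value computed at ωB97M-V/def2-TZVP to the tenth.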